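Which bonds have to be made and broken in `O=C1C[C@@]2(C[C@@H:2]3[C:6](=O)[O:1][C@H:7]2[CH:8]=[CH:3]3)C(=O)O1>>O=[C:6]=[O:1].O=C1C[C@@]2(C[CH:2]=[CH:3][CH:8]=[CH:7]2)C(=O)O1`?

The step drawn here, read from left to right, is a retro-Diels-Alder loss of carbon dioxide from the bicyclic adduct of a 2-pyrone and an alkene.

Two bonds have to break: C2-C6 and C7-O1. The other four changes lie in bonds already present in the reactant. C2-C3 rises to a double bond, C8-C7 rises to a double bond, and O1-C6 rises to a double bond, while C3-C8 drops to a single bond.

Now the atoms that carry these bonds. The reactant is a bicycle with C2 and C7 as its bridgeheads, and each of them bears one hydrogen. Three bridges of two atoms join them. The first is C6 and O1, where C6 also carries a carbonyl oxygen, so this bridge is a cyclic ester. The second is C3 and C8, each with one hydrogen and joined by a double bond. The third is a methylene on C2 bonded to a quaternary carbon on C7.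

That quaternary carbon is a spiro centre. Its second ring is a five-membered cyclic anhydride, built from the quaternary carbon, a further methylene, two carbonyl carbons and the ring oxygen. None of the changing bonds lies in this ring. All six reacting atoms stand in one six-membered ring of the reactant: C2, C3, C8, C7, O1 and C6.

Two things are new in the products. One is carbon dioxide, in which C6 bears O1 and its former carbonyl oxygen, each by a double bond. The other is a six-membered carbocycle with two conjugated double bonds, still spiro-joined to the intact anhydride, with C2 and C7 each now bearing one hydrogen on a doubly bonded carbon.

B3LYP-D3(BJ)/def2-SVP for energies, geometries and harmonic frequencies alike, an ideal gas at 298.15 K and 1 atm; in this class one molecule passes through the saddle point, and barriers count from the reactant at its lowest located minimum.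

Added here are the changes in zero-point energy and thermal enthalpy and the entropy term, which is minus the temperature times the change in entropy.

A correction of -3.1 kcal/mol leads from 32.5 kcal/mol in electronic energy to 29.4 kcal/mol in free energy.

The entropy term alone comes to -0.9 kcal/mol: a single molecule keeps its translation and nearly all its rotation on the way to the saddle point.

59 reactions of the class are counted: their median correction is -3.1 kcal/mol, and four of five run from -3.6 kcal/mol to -2.7 kcal/mol; here it lies inside that range.

For a further reaction of the class: its electronic barrier less 3.1 kcal/mol, margin 0.5 kcal/mol: enough in at least four of five counted reactions.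

32.5 kcal/mol less 3.1 kcal/mol leaves 29.4 kcal/mol; computed: 29.4 kcal/mol; the gap, 0.0 kcal/mol, lies inside the margin. With the geometries unchanged, a better level, ωB97M-V/def2-TZVP, gives this step an electronic barrier of 39.5 kcal/mol.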